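A: Start from the drawn structure, `C=[C:4]([CH:3]=O)[CH2:2][NH:1]C`. C4 is an alkene carbon with three neighbours: a terminal methylene group, the formyl carbon C3 and the methylene carbon C2. C2 is bonded to N1, and N1 bears a methyl group and a hydrogen.

B: And the products?

A: `C=[C:4]=[CH2:2]` and `C[NH:1][CH:3]=O`. N1-C3 forms. C4-C3 breaks and C2-N1 breaks. The hydrogen on N1 stays on N1. The reacting atoms N1, C2, C4 and C3 make a ring of four atoms at the transition state.

B: What would one expect from that, with no calculation at hand?

A: The forecaster reasoned that the lone pair on N1 would reach for the carbonyl carbon C3 as the opening motion. It thought that C2 would leave N1 only once the new bond to C3 was largely made. So the forecaster pictured an addition stage and then a fragmentation stage, both passed through a single transition state.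

B: Where would that put the transition state?

A: The forecaster argued that the breaking bonds and the demanding cumulated product should push it past the middle. It reasoned that the amide being made would keep it from looking like the products, and it concluded that the transition state would be central. For the barrier, the forecaster thought that the four-membered array, the lost conjugation of aldehyde and alkene and the cost of the cumulated diene would set its size.

B: Then let us walk the path. Conventions before anything else.

A: For the energies, barriers are counted from the minimum at the reactant end of the path; unless something else is named they are given in electronic energy, in the gas phase, at B3LYP-D3(BJ)/def2-SVP. For the bonds, by bond order is meant the Wiberg bond order in the IAO basis.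

B: Where do the three bonds stand at the reactant end of the stretch?

A: Look at the gap between N1 and C3 and at the two bonds still in place: at 1% of the stretch of the path in which the bonds change the electronic energy at B3LYP-D3(BJ)/def2-SVP in the gas phase is 11.9 kcal/mol above the minimum at the reactant end of the path, with N1-C3 at 2.31 Å (bond order 0.12), C4-C3 at 1.51 Å (0.96), C2-N1 at 1.46 Å (1.00).

B: And the top of the path, where is it?

A: In the calculation the transition state lies at 64% of the stretch of the path in which the bonds change. The climb to it is a barrier in electronic energy above the minimum at the reactant end of the path at B3LYP-D3(BJ)/def2-SVP in the gas phase that comes to 69.1 kcal/mol. A single point on the same geometry yields a barrier in electronic energy above the minimum at the reactant end of the path at ωB97M-V/def2-TZVP//B3LYP-D3(BJ)/def2-SVP in the gas phase that comes to 73.3 kcal/mol.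

B: So, on the height?

A: The blind forecast of 45.0 kcal/mol for the barrier in electronic energy above the minimum at the reactant end of the path at B3LYP-D3(BJ)/def2-SVP in the gas phase was 24.1 kcal/mol too low.

B: What about the location of that saddle point?

A: As to its character, the blind forecast that the transition state would be central holds: judged by how far the bond changes have come, the transition state is central.

B: Now the sequence. Which bond pair can be ranked?

A: For the new bond and the carbon-carbon bond, along the path N1-C3 changes before C4-C3. Regarding the two bonds at nitrogen, the blind forecast that N1-C3 would change before C2-N1 along the path stays open: the calculation does not settle it.

B: Does the path show separate phases?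

A: On that question of shape, the forecast that the path would run in two stages does not hold: along the path the bonds change in one stage.

B: Then the product end. What is there to look at?

A: The amide bond and the two separations that part the fragments: at 100% of the stretch of the path in which the bonds change the electronic energy at B3LYP-D3(BJ)/def2-SVP in the gas phase is 34.3 kcal/mol above the minimum at the reactant end of the path, with N1-C3 at 1.40 Å (bond order 1.11), C4-C3 at 2.50 Å (0.03), C2-N1 at 2.55 Å (0.01).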